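`O=[C:9]=[C:8](Cl)Cl.CCC(=O)C(C)(C)[C:4]#[CH:5]>>CCC(=O)C(C)(C)[C:4]1=[CH:5][C:8](Cl)(Cl)[C:9]1=O`

`O=[C:9]=[C:8](Cl)Cl.CC(C)(c1ccoc1)[C:4]#[CH:5]>>CC(C)(c1ccoc1)[C:4]1=[CH:5][C:8](Cl)(Cl)[C:9]1=O`

Taken from left to right as drawn, each of the two reactions is a [2+2] cycloaddition of a ketene with an alkyne to a cyclobutenone.

Both reactions start from the same ketene, with C9 as its carbonyl carbon and two chlorine atoms on C8. Both take it up with an alkyne whose triple bond runs from C4 to C5, with a hydrogen on C5 and, on C4, a carbon bearing two methyl groups. The left-hand side of each reaction holds two molecules. The right-hand side holds one, a cyclobutenone with a ring of four carbons. The new bonds are the same in both reactions: C8-C5 forms and C9-C4 forms. No bond breaks outright. C8-C9, a double bond in the ketene, drops to a single bond in the ring, and C4-C5, a triple bond on the left, is a double bond on the right.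

The one change lies on the dimethyl carbon. In the propanoyl member that carbon carries a propanoyl group, attached through its carbonyl carbon. In the 3-furyl member it carries a furan ring, five-membered with one oxygen, attached through a ring carbon that is not bonded to the oxygen. On both sides of each reaction the group stands neither on C4 nor next to it: the dimethyl carbon lies between them. On the right-hand side that places the group one carbon outside the new ring.

Lower means further towards the negative; at 1.0 kcal/mol or less apart, two reaction energies are too close to call; in the solvent model no structure is relaxed again: reactants and products stand as optimised in the gas phase; only the medium changes; the reaction energies stay electronic and at B3LYP-D3(BJ)/def2-SVP; both reaction energies are defined alike: the difference between the separate, relaxed molecules of the two sides, with the left-hand side subtracted.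

In the gas phase the reaction energy of the propanoyl member is -58.8 kcal/mol and that of the 3-furyl member -60.5 kcal/mol: the 3-furyl member is lower in reaction energy by 1.7 kcal/mol.

The propanoyl member's reaction energy in a conductor-like polarizable continuum model of acetonitrile amounts to -60.5 kcal/mol, the 3-furyl member's to -61.0 kcal/mol: too close to call, the difference being 0.5 kcal/mol.

Subtracting the propanoyl member's reaction energy from the 3-furyl member's gives the energy of a formal exchange: the 3-furyl member's reaction forwards, the propanoyl member's backwards.

Putting the conductor-like model of acetonitrile in place of the gas phase shifts the propanoyl member's reaction energy by -1.7 kcal/mol and the 3-furyl member's by -0.5 kcal/mol; the difference between the two changes by 1.2 kcal/mol, from -1.7 kcal/mol to -0.5 kcal/mol.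

For 83 counted pairs from 74 reactions of the class, 0.8 kcal/mol is the median size of a difference's change, 0.8 kcal/mol that of a reaction energy's shift; in eight pairs out of ten the change is 1.8 kcal/mol or less; of 77 pairs with a lower member in the gas phase, that member is still the lower in the conductor-like model of acetonitrile in 72, the other one in none, and the call is too close in 5; the pairs counted for the class include this pair.

Given a further pair from this class, the difference in the gas phase serves as the estimate in the conductor-like model of acetonitrile, to within 1.8 kcal/mol eight times out of ten; in 72 of the 77 ranked pairs the lower member stays the same; for a single reaction energy the median shift, 0.8 kcal/mol, is not above the 0.8 kcal/mol by which a difference changes; whether the continuum model is right in itself, these counts do not say.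

For this pair the rule is off by 1.2 kcal/mol, a miss within the 1.8 kcal/mol that covers eight pairs in ten; in the gas phase the lower reaction energy belongs to the 3-furyl member; in the conductor-like model of acetonitrile the call is too close.

How often such an estimate holds was counted on some computed cases of the class; for further cases it may hold less often.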